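The forecaster began from one drawing, `[BH3-:6][NH3+:5].COC[C:8](c1ccncc1)=[O:4]>>[BH2:6][NH2:5].COC[C@@H:8](c1ccncc1)[OH:4]`. The forecaster reasoned that the boron end would pass H6 to the carbonyl carbon C8, while the nitrogen end would pass H5 to the carbonyl oxygen O4. The forecaster pictured B6, H6, C8, O4, H5 and N5 as a closed cycle at the transition state. The forecaster assumed that the negatively polarised B6-H6 bond would push H6 ahead of H5. H5 should move only once O4 had gained negative charge from the incoming H6.

The groups on C8 were expected to shape the barrier. The forecaster judged the pyridine ring electron-poor and expected it to lower the carbonyl's empty orbital. That should make C8 more receptive to the incoming hydride. The methoxymethyl group was thought to withdraw charge through its ether oxygen. It might also coordinate weakly to the hydrogens on nitrogen in the complex and stabilise the reactant side somewhat. The forecaster concluded that the barrier should lie somewhat below that of an unactivated dialkyl ketone.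

The forecaster expected B6-H6 to be appreciably stretched at the transition state because the hydride transfer would lead. H5-N5 should be only mildly elongated, since the proton transfer would lag and finish largely past the saddle point. The forecaster judged that the transition state would be central, since the step should be strongly exothermic while the hydride transfer should already be substantially advanced.

As drawn, from left to right, this step is a transfer of two hydrogens from an amine borane to a carbonyl group.

Partner A is `[BH3-:6][NH3+:5]`, which bears H5, N5, B6 and H6, and partner B is `COC[C:8](=[O:4])c1ccncc1`, which bears O4 and C8. In partner A, B6 and N5 are joined directly, with H6 on boron and H5 on nitrogen. In partner B, C8 is double-bonded to O4 and also bears a methoxymethyl group and a pyridine ring. The drawn products are `[BH2:6][NH2:5]` and the alcohol `COC[C@H:8]([OH:4])c1ccncc1`, in which C8 carries the former H6 and O4 carries the former H5. As drawn, H5-O4 and H6-C8 form, while H5-N5 and B6-H6 break.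

How high is the climb? The level is ωB97X-D/def2-TZVP//B3LYP-D3(BJ)/def2-SVP in the gas phase and the energies are given in electronic energy, unless something else is named; a barrier is counted from the complex of the two partners. The calculation arrives at a barrier in electronic energy above the complex of the two partners at ωB97X-D/def2-TZVP//B3LYP-D3(BJ)/def2-SVP in the gas phase that comes to 15.2 kcal/mol. The blind forecast of 22.0 kcal/mol for the barrier in electronic energy above the complex of the two partners at ωB97X-D/def2-TZVP//B3LYP-D3(BJ)/def2-SVP in the gas phase lies 6.8 kcal/mol over the calculated value. The step as a whole comes with a reaction energy in electronic energy between the minima at the two ends of the path at ωB97X-D/def2-TZVP//B3LYP-D3(BJ)/def2-SVP in the gas phase that comes to -16.5 kcal/mol.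

What kind of saddle point is this? The optimised structure has a single imaginary frequency of 810i cm-1. H6-C8 makes up 41% of the stretching of the four forming and breaking bonds in the imaginary mode, and H5-O4 makes up 26% of the stretching of the four forming and breaking bonds in the imaginary mode. H5-N5 makes up 17% of the stretching of the four forming and breaking bonds in the imaginary mode, and B6-H6 makes up 16% of the stretching of the four forming and breaking bonds in the imaginary mode. Along the path the bonds change in one stage.

What does each partner pay to reach that shape? The electronic distortion energy of partner A at B3LYP-D3(BJ)/def2-SVP in the gas phase, 21.1 kcal/mol, is larger than that of partner B, 14.7 kcal/mol. Against this cost stands an electronic interaction energy of -35.7 kcal/mol between the two distorted partners at the transition state at B3LYP-D3(BJ)/def2-SVP in the gas phase.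

Which way do the electrons go? The gap from the HOMO of partner B to the LUMO of partner A at B3LYP-D3(BJ)/def2-SVP, 7.1 eV, is larger than the gap from the HOMO of partner A to the LUMO of partner B at B3LYP-D3(BJ)/def2-SVP, 5.1 eV. By bond order is meant the Wiberg bond order in the IAO basis, by charge the IAO charge, at B3LYP-D3(BJ)/def2-SVP. Partner A has given up 0.27 e of charge at the transition state, and partner B has taken up 0.27 e of charge at the transition state.

What do the four bonds look like at the saddle point? On the nitrogen side, the path opens with H5-N5 measuring 1.03 Å at the reactant end of the path and passes through H5-N5 measuring 1.16 Å at the transition state. The forecast of 1.13 Å for H5-N5 is 0.03 Å shorter than the calculated value and counts as a hit. On the boron side, the reactant end holds B6-H6 measuring 1.23 Å at the reactant end of the path, and the transition state holds B6-H6 measuring 1.37 Å at the transition state. The forecast of 1.38 Å for B6-H6 is 0.01 Å longer than the calculated value and counts as a hit. The receiving atoms come next, and the transition state has H5-O4 measuring 1.35 Å and H6-C8 measuring 1.40 Å. The product end has H5-O4 measuring 0.97 Å at the product end of the path and H6-C8 measuring 1.11 Å.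

Bond orders give the same structure a second description. The bond order of H5-N5 at the transition state, 0.59, is larger than that of B6-H6, 0.51, and the bond order of H5-O4 at the transition state, 0.30, is smaller than that of H6-C8, 0.41. The transition state also has a bond order of 1.34 for C8-O4 at the transition state and a bond order of 0.92 for B6-N5.

How far has each bond come? H5-O4 has covered 30% of the way to its product bond order, and H5-N5 has covered 30% of the way to its product bond order. H6-C8 has covered 44% of the way to its product bond order, and B6-H6 has covered 47% of the way to its product bond order. On average the four forming and breaking bonds stand at 38% of their change in bond order. The blind forecast that the transition state would be central does not hold: the transition state is early.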